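`CO[C:2]1=[CH:5][C:4](=O)[C@@H:3]1OC(F)(F)F`

The reactant has a four-membered ring. C2 carries the methoxy group and is joined to C5 by the ring double bond. C3 carries the trifluoromethoxy group and a hydrogen, and it is bonded to C4, the carbonyl carbon. The step as drawn is `CO[C:2]1=[CH:5][C:4](=O)[C@@H:3]1OC(F)(F)F>>CO/[C:2]([CH:5]=[C:4]=O)=[CH:3]/OC(F)(F)F`. C4-C3 breaks, C2-C3 rises to a double bond, C4-C5 rises to a double bond, and C5-C2 drops to a single bond.

The step drawn here, read from left to right, is an electrocyclic ring opening of a cyclobutenone to a vinylketene.

From these structures the forecaster reasoned that opening the ring would release energy and that forming the ketene would give part of it back. The methoxy group on C2 was expected to conjugate with the opened chain and to favour the open form. To reach the drawn product, the trifluoromethoxy group on C3 would have to rotate inward, and its oxygen lone pairs should repel the developing terminus. The forecaster judged this inward path costlier than an outward rotation. The forecaster concluded that the reaction would be close to thermoneutral and slightly uphill.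

Unless something else is named, an energy here is an electronic energy at ωB97M-V/def2-TZVP on geometries from B3LYP-D3(BJ)/def2-SVP in the gas phase, and a barrier is counted from the reactant at its lowest located minimum. How high is the climb? For the opening, the calculation finds a barrier in electronic energy above the reactant at its lowest located minimum at ωB97M-V/def2-TZVP//B3LYP-D3(BJ)/def2-SVP in the gas phase that comes to 32.6 kcal/mol. The blind forecast of 33.0 kcal/mol for the barrier in electronic energy above the reactant at its lowest located minimum at ωB97M-V/def2-TZVP//B3LYP-D3(BJ)/def2-SVP in the gas phase was 0.4 kcal/mol too high, which counts as a hit.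

Zero-point energy is the vibrational energy that a molecule retains even in its lowest vibrational state. With this term included, the saddle point stands at a barrier in electronic energy with zero-point energy above the reactant at its lowest located minimum at ωB97M-V/def2-TZVP//B3LYP-D3(BJ)/def2-SVP in the gas phase that comes to 30.7 kcal/mol. On the enthalpy scale, the same saddle point has a barrier in enthalpy above the reactant at its lowest located minimum at ωB97M-V/def2-TZVP//B3LYP-D3(BJ)/def2-SVP in the gas phase that comes to 30.7 kcal/mol. The next kind of energy is free energy, where the calculation has a barrier in free energy (harmonic, 1 atm) above the reactant at its lowest located minimum at ωB97M-V/def2-TZVP//B3LYP-D3(BJ)/def2-SVP in the gas phase that comes to 30.8 kcal/mol. Going from electronic energy to free energy (harmonic, 1 atm) at B3LYP-D3(BJ)/def2-SVP in the gas phase lowers the barrier, counted from the reactant at its lowest located minimum, by 1.8 kcal/mol. Treating the low modes after Grimme yields a barrier in free energy (low modes after Grimme, 1 atm) above the reactant at its lowest located minimum at ωB97M-V/def2-TZVP//B3LYP-D3(BJ)/def2-SVP in the gas phase that comes to 30.8 kcal/mol. Changing the standard state brings a barrier in free energy (harmonic, 1 M) above the reactant at its lowest located minimum at ωB97M-V/def2-TZVP//B3LYP-D3(BJ)/def2-SVP in the gas phase that comes to 30.8 kcal/mol. With both choices made, the figure is a barrier in free energy (low modes after Grimme, 1 M) above the reactant at its lowest located minimum at ωB97M-V/def2-TZVP//B3LYP-D3(BJ)/def2-SVP in the gas phase that comes to 30.8 kcal/mol.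

Where does the count begin? A second count gives a barrier in electronic energy above the minimum at the reactant end of the path at ωB97M-V/def2-TZVP//B3LYP-D3(BJ)/def2-SVP in the gas phase that comes to 32.6 kcal/mol.

Where does the step lead? The opening has a reaction energy of 3.8 kcal/mol in electronic energy between the separate, relaxed molecules of the two sides at ωB97M-V/def2-TZVP//B3LYP-D3(BJ)/def2-SVP in the gas phase. The blind forecast of 2.0 kcal/mol for the reaction energy in electronic energy between the separate, relaxed molecules of the two sides at ωB97M-V/def2-TZVP//B3LYP-D3(BJ)/def2-SVP in the gas phase was 1.8 kcal/mol too low, which counts as a hit. The path has a reaction energy of 7.0 kcal/mol in electronic energy between the minima at the two ends of the path at ωB97M-V/def2-TZVP//B3LYP-D3(BJ)/def2-SVP in the gas phase. The same path has a reaction energy of 4.1 kcal/mol in electronic energy between the minima at the two ends of the path at B3LYP-D3(BJ)/def2-SVP in the gas phase.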